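`CC(=O)/[CH:8]=[CH:5]/[CH2:9][O:4][C:1](C)=[CH2:3]>>CC(=O)[C@H:8]([CH2:3][C:1](C)=[O:4])[CH:5]=[CH2:9]`

`C[C:1](=[CH2:3])[O:4][CH2:9]/[CH:5]=[CH:8]/CO>>C[C:1]([CH2:3][C@@H:8](CO)[CH:5]=[CH2:9])=[O:4]`

One class holds both reactions shown: taken from left to right as drawn, either one is a Claisen-type [3,3]-sigmatropic rearrangement of an allyl vinyl or allyl aryl ether, sulfide or amine.

One group is swapped between the two: the acetyl member has an acetyl group where the hydroxymethyl member has a hydroxymethyl group. Left-hand side, both members: an open-chain ether. O4 links C1 to C9. C1 carries a methyl group and a double bond to the methylene end C3. C9 is a methylene carbon joined to C5, and C5 is double-bonded to C8. Right-hand side, both members: an open chain with O4 as a carbonyl oxygen on C1. C3 is a methylene carbon between C1 and C8, and C5 is double-bonded to C9, now a methylene end. The acetyl member's right-hand side holds two ketone groups, the hydroxymethyl member's one ketone group and one alcohol group. Bonds, the same for both: C3-C8 forms and O4-C9 breaks. C1-O4 rises to a double bond, and so does C9-C5. C3-C1 drops to a single bond, and so does C5-C8. Where the group sits: directly on C8 on each side, an atom whose bonds change. On the left C8 is an alkene carbon; on the right it is the carbon holding the new bond to C3.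

The reaction energies compared are electronic ones, from the single level B3LYP-D3(BJ)/def2-SVP; reactants and products keep their gas-phase structures, and the solvent model is applied to these in a single-point calculation; right-hand side less left-hand side, taken between the reactant and the product, each at its lowest located minimum: that is either member's reaction energy; lower means more negative or less positive, and a lower member is named only where the two differ by more than 1.0 kcal/mol.

In the gas phase the acetyl member shows a reaction energy of -18.4 kcal/mol, the hydroxymethyl member one of -21.2 kcal/mol: the hydroxymethyl member is lower in reaction energy by 2.8 kcal/mol.

The acetyl member's reaction energy in a conductor-like polarizable continuum model of acetonitrile amounts to -18.3 kcal/mol, the hydroxymethyl member's to -21.3 kcal/mol; the hydroxymethyl member's reaction energy is the lower of the two, by 3.0 kcal/mol.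

On paper, the hydroxymethyl member's reaction forwards and the acetyl member's backwards add up to an exchange, whose energy is the hydroxymethyl member's reaction energy less the acetyl member's.

As the medium changes, the acetyl member's reaction energy shifts by +0.1 kcal/mol, the hydroxymethyl member's by -0.1 kcal/mol; the difference reads -2.8 kcal/mol in the gas phase and -3.0 kcal/mol in the conductor-like model of acetonitrile and so changes by 0.2 kcal/mol.

The count for this class covers 1,477 pairs built from 1,515 reactions: by size, reaction energies shift by 1.1 kcal/mol in the median and differences change by 0.5 kcal/mol; eight in ten differences change by no more than 1.1 kcal/mol; ranking is possible in the gas phase for 1,083 pairs: in the conductor-like model of acetonitrile the ranking comes out the same in 952, opposite in none, too close to call in 131; that count includes this pair.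

If the pair is a new one of this class, the difference in the gas phase is kept as the estimate in the conductor-like model of acetonitrile, with 1.1 kcal/mol either way covering eight cases out of ten; of the 1,083 ranked pairs the ranking survives in 952; single reaction energies are shifted at least twice as much, 1.1 kcal/mol against 0.5 kcal/mol in the median; the 1.1 kcal/mol reflects how the differences scatter, not how accurate the continuum model is.

This pair: a change of 0.2 kcal/mol in the difference, within the 1.1 kcal/mol that covers eight pairs in ten; in the gas phase as in the conductor-like model of acetonitrile, the lower reaction energy belongs to the hydroxymethyl member.

How often such an estimate holds was counted on some computed cases of the class; for further cases it may hold less often.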